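`CO/[CH:9]=[C:8](C)/[CH:6]=[CH:4]\[CH3:7]`

A: Begin with the drawing. C9 carries the methoxy group and is double-bonded to C8, C8 carries a methyl group, and C7 is a methyl carbon attached to C4 that holds H7.

B: Then write out the step.

A: The step runs `CO/[CH:9]=[C:8](C)/[CH:6]=[CH:4]\[CH3:7]>>CO[CH2:9]/[C:8](C)=[CH:6]\[CH:4]=[CH2:7]`.

A: As drawn, from left to right, this step is a [1,5]-sigmatropic hydrogen shift.

B: Which bonds change?

A: H7-C7 breaks and H7-C9 forms. C7-C4 rises to a double bond, C6-C8 rises to a double bond, C4-C6 drops to a single bond and C8-C9 drops to a single bond.

B: What would one expect for the climb, from the structures alone?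

A: The forecaster reasoned that the hydrogen would have to be held between two carbons far apart in the reactant. It expected the chain to give up some conjugation as it folded into a loop. The forecaster thought the methoxy group on C9 should help a little in taking up the hydrogen. It guessed a barrier a bit below that of an unsubstituted pentadiene.

B: And the energy of the product?

A: The forecaster reasoned that the product would lose the conjugation of the oxygen with the diene. It expected the new monosubstituted terminal alkene to cost energy. It also expected some relief around the methyl group pressed against the C8 substituents. The forecaster concluded that the step would be uphill on balance.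

B: How high does the calculation put the climb?

A: The setting, unless another is named: electronic energy, ωB97M-V/def2-TZVP//B3LYP-D3(BJ)/def2-SVP, the gas phase, with a barrier measured from the reactant at its lowest located minimum. The saddle point comes with a barrier of 37.6 kcal/mol in electronic energy above the reactant at its lowest located minimum at ωB97M-V/def2-TZVP//B3LYP-D3(BJ)/def2-SVP in the gas phase.

A: The blind forecast of 36.0 kcal/mol for the barrier in electronic energy above the reactant at its lowest located minimum at ωB97M-V/def2-TZVP//B3LYP-D3(BJ)/def2-SVP in the gas phase came out 1.6 kcal/mol too low, which counts as a hit.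

B: What happens to that figure on the same structures with other levels?

A: One set of structures, the saddle point and the minima on both sides as optimised at B3LYP-D3(BJ)/def2-SVP, gives a barrier in electronic energy above the reactant at its lowest located minimum in the gas phase of 34.9 kcal/mol at B3LYP-D3(BJ)/def2-SVP, 37.8 kcal/mol at M06-2X/6-31G(d), 33.6 kcal/mol at PBE0-D3(BJ)/def2-SVP, 37.2 kcal/mol at ωB97X-D/6-311+G(d,p) and 37.6 kcal/mol at ωB97M-V/def2-TZVP.

B: And counted against the level of the geometries themselves?

A: In one case, going from B3LYP-D3(BJ)/def2-SVP to M06-2X/6-31G(d)//B3LYP-D3(BJ)/def2-SVP, in electronic energy in the gas phase, raises the barrier, counted from the reactant at its lowest located minimum, by 2.9 kcal/mol. In a second, going from B3LYP-D3(BJ)/def2-SVP to ωB97X-D/6-311+G(d,p)//B3LYP-D3(BJ)/def2-SVP, in electronic energy in the gas phase, raises the barrier, counted from the reactant at its lowest located minimum, by 2.3 kcal/mol. In a third, going from B3LYP-D3(BJ)/def2-SVP to PBE0-D3(BJ)/def2-SVP//B3LYP-D3(BJ)/def2-SVP, in electronic energy in the gas phase, lowers the barrier, counted from the reactant at its lowest located minimum, by 1.3 kcal/mol.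

B: Where does the step lead?

A: The step has a reaction energy that comes to 4.9 kcal/mol in electronic energy between the minima at the two ends of the path at ωB97M-V/def2-TZVP//B3LYP-D3(BJ)/def2-SVP in the gas phase. The path shows a reaction energy that comes to 6.1 kcal/mol in electronic energy between the minima at the two ends of the path at B3LYP-D3(BJ)/def2-SVP in the gas phase. The two species give a reaction energy that comes to 1.8 kcal/mol in electronic energy between the reactant and the product, each at its lowest located minimum at ωB97M-V/def2-TZVP//B3LYP-D3(BJ)/def2-SVP in the gas phase.

A: The blind forecast of 5.0 kcal/mol for the reaction energy in electronic energy between the reactant and the product, each at its lowest located minimum at ωB97M-V/def2-TZVP//B3LYP-D3(BJ)/def2-SVP in the gas phase came out 3.2 kcal/mol too high.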